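Nothing should be assumed that the drawing does not show. The drawing: `[C@@H](N)(C(O)=O)CCN(C(C)(C)[C:5]#[CH:8])C[C@H]1O[C@@H](n2c3ncnc(c3nc2)N)[C@@H]([C@@H]1O)O.[N+:2](=[N:1]c1ccc(cc1)OC)=[N-:7]>>[C@@H]1(O)[C@H](O)[C@@H](CN(CC[C@@H](C(O)=O)N)C([c:5]2[n:7][n:2][n:1]([cH:8]2)-c2ccc(OC)cc2)(C)C)O[C@H]1n1cnc2c(N)ncnc21`. On the substrate, C5 carries a quaternary carbon with two methyl groups and a nitrogen that bears the rest of the molecule, and C8 carries one hydrogen. In the anisyl azide, N1 carries the methoxy-substituted ring, N2 is the central nitrogen and N7 the terminal one. Which bonds must appear? In the product, C8-N1 and C5-N7 are new bonds. The drawing shows a cycloaddition of an azide to a terminal alkyne that gives the 1,4-triazole.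

What could be expected from the structures? The forecaster was given the drawings, the changing bonds, the method and the questions, but no number. The forecaster judged that neither partner was strongly activated. It reasoned that the saturated carbon on the alkyne was neither an acceptor nor a conjugating group. It expected the methoxy group to change the barrier little, because both partners would have to bend strongly. The quaternary carbon next to C5 should hinder the approaching nitrogen and push the barrier slightly upward. The forecaster thought that the large, flexible reactants might lose some stabilisation at the saddle point. It expected the groups on C5 to stretch C5-N7 a little. It mistook N1 for the less nucleophilic end, though in an azide the substituted nitrogen is the more nucleophilic one, and expected N1 to stay further out from C8. C8-N1 should therefore be the longer of the forming bonds. The origin of geometries and energies is OrbMol v2, a neural network potential. The potential imitates ωB97M-V with def2-TZVPD. Geometries and energies both include a correction from a small network trained on related steps at the potential's target DFT level.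

Do the two forming bonds differ at the saddle point? C8-N1 at the saddle, 2.13 Å, and C5-N7, 2.14 Å, are about the same. On the bond to the aryl nitrogen, the blind guess of 2.22 Å for C8-N1 in the transition state is 0.09 Å longer than the calculated value. The guess of 2.12 Å for C5-N7 is 0.02 Å shorter than the calculated value. For scale, the other side of the step shows C8-N1 of length 1.35 Å at the path's product end and a C5-N7 distance of 1.36 Å at the product end.

A distance alone leaves open how much bonding is present, and that needs its own measure. GFN2-xTB gave the Wiberg bond orders and the charges. The saddle point has a C8-N1 bond order of 0.26 at the transition state and a C5-N7 bond order of 0.28. The neighbouring bonds show a C8-C5 bond order of 2.56 and an N2-N7 bond order of 2.09.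

What remains to be known is the energy, and its terms must be clear. Barriers count from the complex of the two partners, in gas-phase electronic energy. How high is the climb? The step has a 29.4 kcal/mol barrier. The blind forecast of 23.0 kcal/mol for the barrier lies 6.4 kcal/mol under the calculated value. And where do the products stand in energy? The calculation shows a -60.8 kcal/mol reaction energy between the two end minima. The barrier starts from a single arrangement and conformer of the partners, and a lower one is not ruled out.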